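In `C[C:7](CC1CCC1)([CH3:4])[N+:2](=[O:6])[O-:3]>>C[C:7](CC1CCC1)=[CH2:4].[N:2](=[O:6])[OH:3]`, the bonds to be made and broken are H4-O3, which forms, and H4-C4 and C7-N2, which both break. As drawn, from left to right, this step is a five-centre loss of nitrous acid from a nitroalkane. H4 starts on C4, one of the two methyl carbons attached to C7, and its new partner O3 is one of the two oxygens on N2. Once C7-N2 and H4-C4 are gone, C4-C7 rises to a double bond, and the alkene `[CH2:4]=[C:7](C)CC1CCC1` stands beside `O=NO`. The four-membered ring, joined to C7 through a methylene group, takes part in none of these changes.

This discussion concerns one saddle point and the levels applied to it. The saddle point and the minima on both sides were optimised at B3LYP-D3(BJ)/def2-SVP, in gas phase, and every other level here is a single point on those geometries. Two questions stay open at this stage. How high is the barrier at each level, and how far does each figure stand from that of the geometry's own level? What does the reaction energy come to at each of them?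

Unless something else is named, barriers are counted from the reactant at its lowest located minimum and given in electronic energy, in the gas phase, at B3LYP-D3(BJ)/def2-SVP. On that footing the calculation gives a 43.3 kcal/mol barrier above the reactant at its lowest located minimum, in electronic energy at B3LYP-D3(BJ)/def2-SVP in the gas phase. The overall step carries a 29.1 kcal/mol reaction energy between the separate, relaxed molecules of the two sides, in electronic energy at B3LYP-D3(BJ)/def2-SVP in the gas phase.

The first single point keeps the functional of the optimisation and changes the basis set. Its computed result for the saddle point is a 44.8 kcal/mol barrier above the reactant at its lowest located minimum, in electronic energy at B3LYP-D3(BJ)/6-31G(d)//B3LYP-D3(BJ)/def2-SVP in the gas phase. For the overall step, the corresponding figure is a 29.0 kcal/mol reaction energy between the separate, relaxed molecules of the two sides, in electronic energy at B3LYP-D3(BJ)/6-31G(d)//B3LYP-D3(BJ)/def2-SVP in the gas phase. What separates these two levels on the barrier? In electronic energy in the gas phase, the change from B3LYP-D3(BJ)/def2-SVP to B3LYP-D3(BJ)/6-31G(d)//B3LYP-D3(BJ)/def2-SVP raises the barrier, counted from the reactant at its lowest located minimum, by 1.5 kcal/mol.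

Two further single points share a second functional and differ in basis set. The first of them yields a 47.2 kcal/mol barrier above the reactant at its lowest located minimum, in electronic energy at M06-2X/6-311+G(d,p)//B3LYP-D3(BJ)/def2-SVP in the gas phase, and the overall step then stands at a 26.2 kcal/mol reaction energy between the separate, relaxed molecules of the two sides, in electronic energy at M06-2X/6-311+G(d,p)//B3LYP-D3(BJ)/def2-SVP in the gas phase. In electronic energy in the gas phase, the change from B3LYP-D3(BJ)/def2-SVP to M06-2X/6-311+G(d,p)//B3LYP-D3(BJ)/def2-SVP raises the barrier, counted from the reactant at its lowest located minimum, by 3.9 kcal/mol. The second of the pair yields a 47.1 kcal/mol barrier above the reactant at its lowest located minimum, in electronic energy at M06-2X/def2-TZVP//B3LYP-D3(BJ)/def2-SVP in the gas phase, and for the overall step the calculation has a 24.2 kcal/mol reaction energy between the separate, relaxed molecules of the two sides, in electronic energy at M06-2X/def2-TZVP//B3LYP-D3(BJ)/def2-SVP in the gas phase. In electronic energy in the gas phase, the change from B3LYP-D3(BJ)/def2-SVP to M06-2X/def2-TZVP//B3LYP-D3(BJ)/def2-SVP raises the barrier, counted from the reactant at its lowest located minimum, by 3.8 kcal/mol.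

One level remains, with a third functional. For the saddle point it yields a 45.5 kcal/mol barrier above the reactant at its lowest located minimum, in electronic energy at ωB97X-D/def2-TZVP//B3LYP-D3(BJ)/def2-SVP in the gas phase. The overall step here comes to a 24.8 kcal/mol reaction energy between the separate, relaxed molecules of the two sides, in electronic energy at ωB97X-D/def2-TZVP//B3LYP-D3(BJ)/def2-SVP in the gas phase. In electronic energy in the gas phase, the change from B3LYP-D3(BJ)/def2-SVP to ωB97X-D/def2-TZVP//B3LYP-D3(BJ)/def2-SVP raises the barrier, counted from the reactant at its lowest located minimum, by 2.2 kcal/mol.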